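Which bonds have to be made and broken in `O=[C:9]=[CH:4]C(F)(F)F.Fc1cc(F)cc([CH:2]=[O:8])c1>>O=[C:9]1[C@H:4](C(F)(F)F)[C@@H:2](c2cc(F)cc(F)c2)[O:8]1`? The step drawn here, read from left to right, is a [2+2] cycloaddition of a ketene with a carbonyl compound to a beta-lactone.

Two bonds form: C4-C2 and C9-O8. Two double bonds give way on the same four atoms: C4-C9 drops to a single bond, and C2-O8 drops to a single bond.

What are the two molecules that bring these atoms? One is the ketene `O=[C:9]=[CH:4]C(F)(F)F`. Its carbon C9 stands between the terminal oxygen and C4, with a double bond to each of them. The other is the aldehyde `[O:8]=[CH:2]c1cc(F)cc(F)c1`, whose carbonyl group is made up of C2 and O8.

What sits on the reacting atoms and next to them? C4 carries one hydrogen and a trifluoromethyl group. The three fluorine atoms of that group stand on the carbon attached to C4, and none stands on C4 itself. C9 carries no hydrogen; its only neighbours are C4 and the terminal oxygen. On the aldehyde, C2 carries one hydrogen and a phenyl ring. That ring bears two fluorine atoms, both meta to the ring carbon attached to C2. O8 has C2 as its only neighbour.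

What does the product look like? The product `O=[C:9]1[O:8][C@H:2](c2cc(F)cc(F)c2)[C@H:4]1C(F)(F)F` holds a ring of four atoms. Going round that ring, one meets C9, C4, C2 and O8, and then C9 again. C9 keeps the terminal oxygen as a carbonyl oxygen, and O8 is now a ring oxygen between C2 and C9.

What has become of the substituents? Both the trifluoromethyl group and the difluorophenyl ring cross the arrow unchanged. C4 now has four different neighbours: hydrogen, the trifluoromethyl group, C9 and C2. C2 also has four different neighbours: hydrogen, the difluorophenyl ring, O8 and C4. Each of these two carbons is a stereocentre, and the product is drawn with a defined configuration at both.

Energies are electronic, at B3LYP-D3(BJ)/def2-SVP in the gas phase, counted from the complex of the two partners; how far a bond has come means the share made of its change in Wiberg bond order between the path's two ends. The step has a barrier of 24.3 kcal/mol and a reaction energy of -21.9 kcal/mol. The saddle point has C4-C2 at 2.41 Å (bond order 0.29) and C9-O8 at 1.58 Å (bond order 0.64).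

On the mean the two forming bonds have come 45% of their way at the saddle point; the 342 steps of its class computed alike show a median of 34%, eight of ten between 29% and 41%: this step lies over the upper end of that span. Halved at the median of their reaction energies, -30.7 kcal/mol, these steps show a median of 32% at the saddle points of the more downhill half and of 36% in the other half: 4 points apart, the more downhill half the less far along, but step by step the tie is weak (a correlation of +0.33 between reaction energy and progress; under +0.50): in this class the two halves do not part clearly; this step is of the less downhill half. The 87 classes computed alike, cut in three by their median reaction energies: in the most downhill third (-107.9 kcal/mol to -31.5 kcal/mol) the classes' saddle points lie at a median of 27%, in the middle third at 39%, in the third at the uphill end (-9.5 kcal/mol to +39.7 kcal/mol) at 51%; this step's class, at -30.7 kcal/mol, is of the middle third; for related steps textbooks know this direction, the more downhill the earlier the saddle point, as the Hammond postulate. In this step's class the bonds have come within 7 points of the class's median in eight of ten or more of the steps: so much to allow for on a next step of the class.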